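The one difference between `C[C:7](C)=[C:6](C)[C:9](N)=[C:2](N)N` and `C[C:7](C)=[CH:6][C:9](N)=[C:2](N)N` is the group on C6: a methyl group in the methyl member, a hydrogen in the hydrogen member. Everything else is drawn alike, with two methyl groups on C7, two amino groups on C2 and one amino group on C9. In each structure C2-C7 forms and a ring of four atoms closes. C9-C6 rises to a double bond, while C6-C7 and the bond between C2 and C9 each drop to a single bond. The varied group sits directly on C6, an atom that gains no new neighbour but carries two of the bonds that change.

What has to be known? What does the group on C6 do to the barrier? What does it do to the new bond at the transition state? And where does each step end?

The barrier comes first, and it needs a convention. The level is ωB97M-V/def2-TZVP//B3LYP-D3(BJ)/def2-SVP in the gas phase and the energies are given in electronic energy, unless something else is named; a barrier is counted from the minimum at the reactant end of the path. In the calculation, from the hydrogen member to the methyl member the barrier in electronic energy above the minimum at the reactant end of the path at ωB97M-V/def2-TZVP//B3LYP-D3(BJ)/def2-SVP in the gas phase goes down by 3.2 kcal/mol, from 44.6 kcal/mol to 41.4 kcal/mol.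

That number covers the step as a whole, and the atoms come next. The group stands on C6, yet the one bond that forms, C2-C7, joins two other atoms. It is the bond to ask about. By bond order is meant the Wiberg bond order in the IAO basis, at B3LYP-D3(BJ)/def2-SVP. What distance does C2-C7 have in each transition state, and what share of its change in bond order has it made? Read side by side, the two members are about the same in the C2-C7 distance and the share of its change in bond order that C2-C7 has made, all at the transition state. And the place of each saddle point along its path? Here the transition state is central in both members.

Now the far end of the path, the closed ring against the open chain. Does the group on C6 leave its mark there? The reaction energy in electronic energy between the minima at the two ends of the path at ωB97M-V/def2-TZVP//B3LYP-D3(BJ)/def2-SVP in the gas phase for the hydrogen member, 10.4 kcal/mol, is higher than that for the methyl member, 6.2 kcal/mol.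

One check remains. Does the effect on the barrier hang on the method? The method used for the geometries gives a barrier for each member too. The methyl member has a 38.8 kcal/mol barrier in electronic energy above the minimum at the reactant end of the path at B3LYP-D3(BJ)/def2-SVP in the gas phase for the methyl member. The hydrogen member has a 42.7 kcal/mol barrier in electronic energy above the minimum at the reactant end of the path at B3LYP-D3(BJ)/def2-SVP in the gas phase for the hydrogen member.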